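`CC(=O)/[CH:7]=[CH:9]/[CH:8]=[CH2:2].CC/[CH:1]=[N:6]/C`

What does one group on C7 do to the two bonds that form? I start from the drawings. The acetyl member is `CC(=O)/[CH:7]=[CH:9]/[CH:8]=[CH2:2].CC/[CH:1]=[N:6]/C>>CC[C@@H:1]1[C@H:7](C(C)=O)[CH:9]=[CH:8][CH2:2][N:6]1C`. The methyl member is `C/[CH:7]=[CH:9]/[CH:8]=[CH2:2].CC/[CH:1]=[N:6]/C>>CC[C@@H:1]1[C@H:7](C)[CH:9]=[CH:8][CH2:2][N:6]1C`. The partner in both is `CC/[CH:1]=[N:6]/C`, with C1 doubly bonded to N6. The four-carbon chain runs C2, C8, C9, C7, with C8-C2 and C7-C9 drawn double. Only the group on C7 differs between the two drawings.

I read off the bonds. C7-C1 and C2-N6 are new bonds, and a ring closes through C1, C7, C9, C8, C2 and N6: six atoms. C9-C8 rises to a double bond. C7-C9, C8-C2 and C1-N6 each drop to a single bond.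

Where does the varied group sit? On C7 itself, an atom that gains a bond. That leaves me three questions. Does the barrier respond, and by how much? Does C7-C1 respond, or C2-N6, or both? Does the end of the step move?

I take the barrier now, and I fix the convention for it: here the level is ωB97M-V/def2-TZVP//B3LYP-D3(BJ)/def2-SVP in the gas phase, energies are told in electronic energy and a barrier is measured from the separated molecules, save where something else is named. For the swap of groups, going from the acetyl member to the methyl member raises the barrier in electronic energy above the separated molecules at ωB97M-V/def2-TZVP//B3LYP-D3(BJ)/def2-SVP in the gas phase by 5.6 kcal/mol, from 22.6 kcal/mol to 28.2 kcal/mol.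

Now I turn to the transition states. To follow the bonds I use one yardstick: by bond order is meant the Wiberg bond order in the IAO basis, at B3LYP-D3(BJ)/def2-SVP. The group stands on C7. The bond to ask about now is C7-C1. The share of its change in bond order that C7-C1 has made at the transition state of the acetyl member, 25%, is smaller than that at the transition state of the methyl member, 38%. Then I go to the other end of the chain, to C2-N6. The share of its change in bond order that C2-N6 has made at the transition state of the acetyl member, 50%, is larger than that at the transition state of the methyl member, 43%. Inside the acetyl member, C2-N6 is further along than C7-C1 at the transition state of the acetyl member.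

How evenly do the two bonds change? The synchronicity at the transition state of the methyl member, 0.94, is larger than that at the transition state of the acetyl member, 0.66. What about the pair of forming bonds as a whole? The mean share of their change in bond order that the two forming bonds have made at the transition state of the acetyl member, 37%, and that at the transition state of the methyl member, 41%, are about the same. Where does each transition state sit on the path? The transition state of the acetyl member is early, and the transition state of the methyl member is central.

I go on to the end of the step. The reaction energy in electronic energy between the separate, relaxed molecules of the two sides at ωB97M-V/def2-TZVP//B3LYP-D3(BJ)/def2-SVP in the gas phase for the acetyl member, -29.6 kcal/mol, and that for the methyl member, -29.8 kcal/mol, are about the same. I also keep the second pair of barriers in view: the barrier in electronic energy above the separated molecules at B3LYP-D3(BJ)/def2-SVP in the gas phase for the acetyl member, 16.6 kcal/mol, is lower than that for the methyl member, 22.4 kcal/mol.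

Does the share of C7-C1 go along with the barrier here?

In this pair the lower barrier in electronic energy above the separated molecules at ωB97M-V/def2-TZVP//B3LYP-D3(BJ)/def2-SVP in the gas phase goes with the smaller share of its change in bond order that C7-C1 has made at the transition state.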